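Question: what does the step `CC(=O)[N-:9][N+:3](C)=[CH2:5].CN(C)C(=O)[C:8]#[CH:4]>>CC(=O)[N:9]1[N:3](C)[CH2:5][CH:4]=[C:8]1C(=O)N(C)C` make and break, and where does it stand in its class?

The bonds to be made are C5-C4 and N9-C8; C5-N3 drops to a single bond, the C4-C8 triple bond becomes a double bond, and no pair of bonded atoms is parted. As drawn, from left to right, this step is a 1,3-dipolar cycloaddition of an azomethine imine to an alkyne.

One reactant, `[CH2:5]=[N+:3](C)[N-:9]C(C)=O`, is an open-chain molecule with its formal charges on two neighbouring nitrogens: N3 is positive and N9 is negative. N3 carries a methyl group and is double-bonded to C5, a methylene end with two hydrogens, while N9 carries an acetyl group. The other reactant, `[CH:4]#[C:8]C(=O)N(C)C`, is a terminal alkyne: C4 bears one hydrogen, and C8 bears a dimethylamide group through its carbonyl carbon. The product, `CC(=O)[N:9]1[C:8](C(=O)N(C)C)=[CH:4][CH2:5][N:3]1C`, is a neutral five-membered ring with two bonded nitrogens. Its ring runs from N9 through N3, C5 and C4 to C8 and back to N9. Neither N3 nor N9 bears a formal charge there. The acetyl group on N9 and the dimethylamide group on C8 now stand on neighbouring ring atoms, and the ring's double bond lies between C4 and C8.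

One set of geometries, optimised at B3LYP-D3(BJ)/def2-SVP, serves both levels; a reaction energy is the difference between the separate, relaxed molecules of the two sides; the energies are electronic, in the gas phase. This step's reaction energy reads -56.1 kcal/mol at B3LYP/def2-SVP and -65.5 kcal/mol at B3LYP-D3(BJ)/def2-SVP: the reaction energy shifts by -9.4 kcal/mol. Within the class, over 137 counted steps, the median shift is -7.9 kcal/mol, with eight of ten between -9.4 kcal/mol and -6.8 kcal/mol; this step, one of those counted, lies at the lower end of that span. With a further step of this class in hand, take 7.9 kcal/mol off its reaction energy at B3LYP/def2-SVP to estimate the one at B3LYP-D3(BJ)/def2-SVP, allowing 1.5 kcal/mol, that span's farthest reach from its median; what the margin covers is the shift's spread among the counted steps, not the error of either level. Worked on this step, -56.1 kcal/mol less 7.9 kcal/mol makes -64.0 kcal/mol; at B3LYP-D3(BJ)/def2-SVP the calculation gives -65.5 kcal/mol, 1.5 kcal/mol away, inside the margin.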